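`FC(F)(F)[C:8]#[CH:5].c1ccc2c(c1)O[B:9]([Br:3])O2`

Two bonds have to be made, C8-B9 and C5-Br3, and one has to be broken, B9-Br3, in the reaction `FC(F)(F)[C:8]#[CH:5].c1ccc2c(c1)O[B:9]([Br:3])O2>>FC(F)(F)/[C:8](=[CH:5]/[Br:3])[B:9]1Oc2ccccc2O1`. As drawn, from left to right, this step is a haloboration of an alkyne, boron and the halogen adding to one side over four centres. On the left stand two molecules. One is a terminal alkyne with a chain of three carbons: C5 carries a hydrogen, C8 carries a trifluoromethyl group, and C8-C5 is drawn as a triple bond. The other is a boron bromide in which B9 has three neighbours, namely Br3 and two oxygen atoms. Those two oxygen atoms belong to a five-membered ring made up of B9, both oxygens and two adjacent carbons of a benzene ring, each oxygen being joined to one of these carbons. On the right stands one molecule, which holds all the atoms of the two on the left. In it, C8-B9 is a new bond joining the alkyne carbon to the boron of the ring, C5-Br3 is a new bond to the bromine, and B9-Br3 is lost: Br3 passes from B9 to C5. C8-C5 is drawn as a double bond on this side. C8 now bears the trifluoromethyl group and B9, and C5 bears Br3 and its hydrogen. Across the double bond, Br3 stands cis to B9, and the hydrogen on C5 stands cis to the trifluoromethyl group. The two levels differ in how the energy is computed, not in the structures: the geometries are those of B3LYP-D3(BJ)/def2-SVP; the comparison is of electronic energies in the gas phase; each reaction energy is taken between the separate, relaxed molecules of the two sides. This step's reaction energy is -32.5 kcal/mol at B3LYP-D3(BJ)/def2-SVP and -28.2 kcal/mol at B3LYP-D3(BJ)/def2-TZVP; that is a shift of +4.3 kcal/mol. Over 87 counted steps of this class, the same change of level shifts the reaction energy by +3.3 kcal/mol in the median, by +2.4 kcal/mol to +4.2 kcal/mol in eight of ten; this step, one of those counted, lies over that span. As to a further step of the class, its reaction energy at B3LYP-D3(BJ)/def2-SVP plus 3.3 kcal/mol stands for the one at B3LYP-D3(BJ)/def2-TZVP, usually to within 0.9 kcal/mol (how far that span reaches from its median); that margin is on the change of level alone. Worked on this step, -32.5 kcal/mol plus 3.3 kcal/mol makes -29.2 kcal/mol; at B3LYP-D3(BJ)/def2-TZVP the calculation gives -28.2 kcal/mol, 1.0 kcal/mol away, outside the margin; the rule aside, 4.3 kcal/mol separates the value at B3LYP-D3(BJ)/def2-SVP from the value at B3LYP-D3(BJ)/def2-TZVP.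

How often such an estimate holds was counted on some computed cases of the class; for further cases it may hold less often.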